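I look at the step as drawn: `CC(=O)OC[C:2](=[C:1]=[O:5])[C:4](C)=[O:9].C1C[C:3](=[O:8])C1>>CC(=O)OC[C:2]1=[C:4](C)[O:9][C:3]2(CCC2)[O:8][C:1]1=[O:5]`. The forecaster thought first of the ketene carbon C1. It reasoned that O5 and the acetyl group on C2 should pull density away from that carbon. The step drawn here, read from left to right, is a [4+2] cycloaddition of an alpha-oxoketene with a carbonyl compound to a 1,3-dioxin-4-one. Partner A is `CC(=O)OC[C:2](=[C:1]=[O:5])[C:4](C)=[O:9]`, which bears C1, C2, C4, O5 and O9, and partner B is `[O:8]=[C:3]1CCC1`, which bears C3 and O8.

I read the drawing before going on. C1 is double-bonded to C2 and to O5. C2 also carries C4 and a side chain with an ester group. C4 carries a methyl group and O9. C3 is the carbonyl carbon of a four-membered ring, and O8 is its oxygen. Two bonds form: O9-C3 and C1-O8. C4-C2 rises to a double bond. O9-C4 drops to a single bond. C2-C1 drops to a single bond. C3-O8 drops to a single bond. The product has a six-membered ring, and it shares one carbon with the four-membered ring.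

Back to the forecaster. It expected O8 to attack C1 with little activation. It reasoned that an almost bare central carbon should accept that oxygen easily. It reasoned that C3 would have to pyramidalize to accept O9. It expected C1-O8 to be tight at the transition state and O9-C3 to be stretched. The forecaster judged that the high reactivity of the ketene should help the barrier, and that a weak nucleophile in the ketone oxygen and some lost conjugation should hold it up. The forecaster pictured a transition state in the centre of the path, neither clearly early nor late.

Now I commit to a height. Unless something else is named, an energy here is an electronic energy at M06-2X/def2-TZVP on geometries from B3LYP-D3(BJ)/def2-SVP in the gas phase, and a barrier is counted from the complex of the two partners. The calculation gives an 11.5 kcal/mol barrier in electronic energy above the complex of the two partners at M06-2X/def2-TZVP//B3LYP-D3(BJ)/def2-SVP in the gas phase. The blind forecast of 17.0 kcal/mol for the barrier in electronic energy above the complex of the two partners at M06-2X/def2-TZVP//B3LYP-D3(BJ)/def2-SVP in the gas phase came out 5.5 kcal/mol too high. The path ends at the product, with a reaction energy of -26.5 kcal/mol in electronic energy between the minima at the two ends of the path at M06-2X/def2-TZVP//B3LYP-D3(BJ)/def2-SVP in the gas phase.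

What does the climb ask of each partner? The electronic distortion energy of partner A at B3LYP-D3(BJ)/def2-SVP in the gas phase, 18.2 kcal/mol, is larger than that of partner B, 1.4 kcal/mol. When the two distorted partners meet, I get an electronic interaction energy of -18.2 kcal/mol between the two distorted partners at the transition state at B3LYP-D3(BJ)/def2-SVP in the gas phase. Then the frontier orbitals. The gap from the HOMO of partner B to the LUMO of partner A at B3LYP-D3(BJ)/def2-SVP, 5.1 eV, is smaller than the gap from the HOMO of partner A to the LUMO of partner B at B3LYP-D3(BJ)/def2-SVP, 6.2 eV.

I turn to the saddle point itself. The optimised structure has an O9-C3 distance of 2.34 Å at the transition state. The forecast of 2.25 Å for O9-C3 came out 0.09 Å too short, which counts as a hit. On the ketene side, I read a C1-O8 distance of 2.03 Å. The forecast of 1.75 Å for C1-O8 came out 0.28 Å too short.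

One question remains: how far along the path is the system at that point? Charges are IAO charges and bond orders are Wiberg bond orders in the IAO basis, at B3LYP-D3(BJ)/def2-SVP. I find O9-C3 with a bond order of 0.09 at the transition state and C1-O8 with a bond order of 0.24. The two forming bonds have made 16% of their change in bond order on average. The blind forecast that the transition state would be central does not hold: this is an early transition state.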